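The problem as it is set: a primary amine sheds its end carbon in one step, `COC(C)(C)C[CH2:3][CH2:4][NH2:8]>>[NH2+:8]=[CH-:4].COC(C)(C)C[CH3:3]`. How high is the barrier, and which of the two bonds C4-C3 and C3-H4 is further along at the transition state? The convention for the answer is this: unless something else is named, an energy here is an electronic energy at B3LYP-D3/TZVP in the gas phase, and a barrier is counted from the reactant as the data set optimised it on its own. The energies are the RGD1 data set's own, at B3LYP-D3/TZVP; the set assigned the saddle point to this reaction with a trained classifier and reports no path followed from it at a DFT level; bond orders and charges are ours, at B3LYP-D3(BJ)/def2-SVP on the data set's geometries.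

Begin with the drawn structures. In the reactant `COC(C)(C)C[CH2:3][CH2:4][NH2:8]`, C4 carries the amino nitrogen N8, two hydrogens including H4, and the chain carbon C3. On the product side there are two molecules. One is `[CH3:3]CC(C)(C)OC`, in which C3 has become a methyl carbon that bears the former H4. The other is `[CH-:4]=[NH2+:8]`, a fragment of one carbon and one nitrogen in which N8 keeps both of its hydrogens and C4 keeps a single one. So C4-C3 breaks, C4-H4 breaks and C3-H4 forms. The three reacting atoms C3, C4 and H4 make a ring of three at the saddle point. The methoxy group and the two methyl groups sit on a carbon that is one atom removed from C3 and change no bond.

What would one say of the height from the structures alone? The forecaster reasoned that two strong bonds are given up and only one is made. It reasoned that the one-carbon fragment is a carbene helped only by its neighbouring nitrogen. The forecaster pictured a cramped hydrogen transfer with poor overlap, and it expected a barrier close to the cost of simply pulling a bond apart.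

For the climb the calculation gives a 75.8 kcal/mol barrier in electronic energy at B3LYP-D3/TZVP in the gas phase (above the reactant as the data set optimised it on its own). On the height: the blind forecast of 88.0 kcal/mol for the barrier in electronic energy at B3LYP-D3/TZVP in the gas phase (above the reactant as the data set optimised it on its own) was 12.2 kcal/mol too high. Between the two sides the calculation gives a reaction energy in electronic energy at B3LYP-D3/TZVP in the gas phase (between the molecules of the two sides, each as the data set optimised it on its own) that comes to 53.9 kcal/mol. For the way back it gives a reverse barrier of 21.9 kcal/mol in electronic energy at B3LYP-D3/TZVP in the gas phase (above the separate products, each as the data set optimised it on its own).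

Next comes the shape of the saddle point. The forecaster expected the carbon-carbon bond to be largely gone there. It expected the new bond from C3 to H4 to be roughly midstage, with H4 bridging the two carbons.

The calculated geometry shows C3-H4 at 1.50 Å and C4-H4 at 1.18 Å and C4-C3 at 2.33 Å at the transition state. On the new bond to hydrogen: the forecast of 1.45 Å for C3-H4 was 0.05 Å too short, which counts as a hit. On the carbon-carbon separation: the forecast of 2.15 Å for C4-C3 was 0.18 Å too short.

Distances alone do not say how much bonding has changed hands, and for that the bond orders are needed; by bond order is meant the Wiberg bond order in the IAO basis, by charge the IAO charge, at B3LYP-D3(BJ)/def2-SVP on the data set's geometries. The calculation finds a C4-C3 bond order of 0.54 at the transition state and a C3-H4 bond order of 0.27. On the share of change in each: C4-C3 has made 46% of its change in bond order, and C3-H4 has made 28% of its change in bond order. The hydrogen's old bond shows a C4-H4 bond order of 0.68. The bond to nitrogen takes part as well, with a C4-N8 bond order of 1.34. On where the saddle point stands between the two sides: the transition state is early.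

Answer: a barrier of 75.8 kcal/mol in electronic energy at B3LYP-D3/TZVP in the gas phase (above the reactant as the data set optimised it on its own); C4-C3 further along than C3-H4 at the transition state.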